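Two bonds have to be made in `C/[CH:9]=[N+:2](/C)[O-:8].CC/[CH:1]=[N:3]/C>>CC[C@@H:1]1[O:8][N:2](C)[C@H:9](C)[N:3]1C`: C9-N3 and O8-C1. The drawing breaks nothing outright. The two double bonds are C9-N2 and N3-C1, and each of them drops to a single bond. N2-O8 is drawn as a single bond on both sides.

The step drawn here, read from left to right, is a 1,3-dipolar cycloaddition of a nitrone to an imine.

On the left stands the nitrone `C/[CH:9]=[N+:2](/C)[O-:8]`. Its C9 carries a methyl group and a hydrogen, its N2 carries a methyl group and the formal positive charge, and its O8 carries the formal negative charge. N2 stands between C9 and O8, and these three atoms all end up in the new ring. The partner is the imine `CC/[CH:1]=[N:3]/C`, in which C1 carries an ethyl group and a hydrogen and N3 carries a methyl group. The imine supplies the other two ring atoms, C1 and N3.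

The new connections run from C9 of the nitrone to N3 of the imine, and from O8 of the nitrone to C1 of the imine. The product `CC[C@@H:1]1[O:8][N:2](C)[C@H:9](C)[N:3]1C` therefore holds a ring of five atoms, in the sequence C1, O8, N2, C9, N3. It carries no formal charge, and C1 and C9 are both drawn as stereocentres, the one with its ethyl group and the other with its methyl group.

For the path that comes now, unless something else is named, barriers are counted from the complex of the two partners and given in electronic energy, in the gas phase, at B3LYP-D3(BJ)/def2-SVP. Likewise, the bond orders are of Wiberg's kind, in the IAO basis. Along the path the bonds change in one stage.

What lengths and bond orders do C9-N3 and O8-C1 show on this path? 50% of the way along the stretch of the path in which the bonds change, the electronic energy at B3LYP-D3(BJ)/def2-SVP in the gas phase lies 17.3 kcal/mol above the complex of the two partners; C9-N3 measures 2.01 Å (bond order 0.41), O8-C1 measures 2.07 Å (0.36).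

Where does the transition state lie? The transition state comes at 51% of the stretch of the path in which the bonds change.

How high is the barrier to it? The calculation gives a barrier of 17.2 kcal/mol at B3LYP-D3(BJ)/def2-SVP in the gas phase, in electronic energy, above the complex of the two partners. Beside it stands a barrier of 19.6 kcal/mol at ωB97M-V/def2-TZVP//B3LYP-D3(BJ)/def2-SVP in the gas phase, in electronic energy, above the complex of the two partners.

How far have the two forming bonds come at the transition state, counted in bond order? The two forming bonds have made 41% of their change in bond order at the transition state, on average: by that measure (under 40% early, over 60% late) it is central; where it lies on the way, in per cent of the stretch, is another measure.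

Turn then to C9-N3 and O8-C1 once again: 98% of the way along the stretch of the path in which the bonds change, the electronic energy at B3LYP-D3(BJ)/def2-SVP in the gas phase lies 6.4 kcal/mol below the complex of the two partners; C9-N3 measures 1.49 Å (bond order 0.95), O8-C1 measures 1.56 Å (0.84).

The path goes on beyond the point at 98% of that stretch: the energy there is still 7.1 kcal/mol above the minimum at the product end of the path. The path as a whole carries a -13.5 kcal/mol reaction energy at B3LYP-D3(BJ)/def2-SVP in the gas phase, in electronic energy, between the minima at the two ends of the path.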